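`C[C:6]([N:4]=[C:7](N)N)=[C:8](C)C`

Four bonds have to be dealt with, C7-C8, C6-C8, C6-N4 and C7-N4, in this reaction: `C[C:6]([N:4]=[C:7](N)N)=[C:8](C)C>>C[C:6]1=[N:4][C:7](N)(N)[C:8]1(C)C`. This step is classed by the bonds that change in it: a carbon-carbon bond forms, a carbon-nitrogen single bond becomes a double bond, a carbon-carbon double bond becomes a single bond and a carbon-nitrogen double bond becomes a single bond; the other members are steps that start from one molecule, taken from a public data set and computed anew, that share this pattern. Membership goes by the changing bonds and by which of them share an atom, not by what else the molecule bears; the largest member has 10 non-hydrogen atoms.

The starting material is a single open-chain molecule in which one nitrogen, N4, links two carbons. On one side stands C6, which carries a methyl group and is double-bonded to C8, and C8 carries two methyl groups. On the other side stands C7, double-bonded to N4 and carrying two amino groups. C8 and C7, the two ends of this four-atom chain, are not bonded to each other. In the step, C7-C8 forms between those two ends. C6-C8 drops to a single bond, C7-N4 drops to a single bond, and C6-N4 rises to a double bond. The product is a four-membered ring made of those same four atoms. C7 now bears two amino groups, N4 and C8, all on single bonds, and C8 bears two methyl groups, C6 and C7, all on single bonds.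

Measured from the minimum at the reactant end of the path, the two barriers share one level, B3LYP-D3(BJ)/def2-SVP in the gas phase, which also gave geometries and harmonic frequencies; in this class one molecule passes through the saddle point. The zero-point energy is the vibrational energy left at absolute zero; the saddle point's share less the starting point's is added to the electronic barrier. A correction of -1.7 kcal/mol leads from this step's barrier of 48.2 kcal/mol in electronic energy to 46.5 kcal/mol with zero-point energy. Counted over 190 of the class's steps, the correction has a median of -0.9 kcal/mol; the middle four fifths reach from -1.7 kcal/mol to -0.4 kcal/mol; the step told here lies at the lower end of that range. On a further step of the class take 0.9 kcal/mol off the electronic barrier and keep a margin of 0.8 kcal/mol: that held in at least four of five counted steps. The rule's answer for this step is 47.3 kcal/mol, the calculated barrier 46.5 kcal/mol; they part by 0.8 kcal/mol: inside the margin.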